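In `C[N-:9][N+:3]#[C:4]C(F)(F)F.O=C[CH:2]=[CH2:1]>>C[N:9]1[N:3]=[C:4](C(F)(F)F)[CH2:1][C@@H:2]1C=O`, read as drawn, a methyl group sits on N9, a trifluoromethyl group on C4 and an aldehyde group on C2, while C1 is a methylene end with two hydrogens. The step drawn here, read from left to right, is a 1,3-dipolar cycloaddition of a nitrile imine to an alkene. In the nitrile imine `C[N-:9][N+:3]#[C:4]C(F)(F)F` the reacting chain runs from C4 through N3 to N9: a triple bond joins C4 to N3, a single bond joins N3 to N9, N3 carries the formal positive charge and N9 the formal negative charge. The alkene `[CH2:1]=[CH:2]C=O` offers the double bond C1-C2, and C2 also bears one hydrogen. The carbon-oxygen double bond of the aldehyde group stands unchanged on both sides of the arrow. Two bonds form: C4-C1 joins the carbon of the nitrile imine to the methylene end of the alkene, and N9-C2 joins the nitrogen that bears the methyl group to the carbon that bears the aldehyde group. C1-C2 drops to a single bond. C4-N3, drawn as a triple bond in the reactant, is drawn as a double bond in the product. At the transition state the reacting atoms form a ring of five atoms. The product `C[N:9]1[N:3]=[C:4](C(F)(F)F)[CH2:1][C@@H:2]1C=O` holds a new five-membered ring with no formal charges, in which C4 keeps the trifluoromethyl group, N9 keeps the methyl group, and C2 is a stereocentre bearing the aldehyde group and one hydrogen. On geometries from B3LYP-D3(BJ)/def2-SVP throughout: electronic energies in the gas phase, with barriers from the complex of the two partners. The two molecules first bind to a complex that lies 7.1 kcal/mol below them at B3LYP-D3(BJ)/def2-SVP; the saddle point lies above that complex and 2.8 kcal/mol below the separated molecules: hence the barriers here count from the complex. One caution: in a basis of this size each partner borrows the other's basis functions once the two are close, which lowers the complex and the transition state by a few kcal/mol against the separated molecules (basis-set superposition). +1.6 kcal/mol: by so much this step's barrier moves from B3LYP-D3(BJ)/def2-SVP, 4.3 kcal/mol, to B3LYP-D3(BJ)/def2-TZVP, 5.9 kcal/mol. The 285 steps of its class computed alike show +0.7 kcal/mol in the median for that change, eight of ten between +0.1 kcal/mol and +1.5 kcal/mol: this step lies over the upper end of that span. In eight of ten or more of these steps the class's median, added to the barrier at B3LYP-D3(BJ)/def2-SVP, gave the barrier at B3LYP-D3(BJ)/def2-TZVP to within 0.8 kcal/mol: on a next step of the class computed alike allow for that much. On this step itself 4.3 kcal/mol with the median added gives 5.0 kcal/mol, 0.9 kcal/mol from the 5.9 kcal/mol at B3LYP-D3(BJ)/def2-TZVP: outside that allowance; without the median added the miss is 1.6 kcal/mol; this step is itself among the 285 steps counted.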